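`c1ccc([C:1]#[N+:3][CH2-:7])cc1.N#CC[N:6]=[CH2:2]`

Let us put one position on the board and leave the rest alone: the group on C1. Four groups go there: phenyl, hydrogen, methyl and 4-fluorophenyl. Everything else in the reacting pair stays the same from member to member, and the labels C1, C2, N3, N6 and C7 mean the same atoms in all four.

We draw the phenyl member in full as our working example: `c1ccc([C:1]#[N+:3][CH2-:7])cc1.N#CC[N:6]=[CH2:2]>>N#CC[N:6]1[CH2:7][N:3]=[C:1](c2ccccc2)[CH2:2]1`. Two molecules stand on the left. One is `[CH2-:7][N+:3]#[C:1]c1ccccc1`. Here C1 carries the phenyl group and a triple bond to N3, and N3 carries C7, a methylene end with a formal negative charge, next to the formal positive charge on N3. The other is `[CH2:2]=[N:6]CC#N`. Here C2 is a methylene end doubly bonded to N6, and N6 carries a side chain that ends in a cyano group. This second molecule comes back unchanged in every member.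

What must happen, as drawn? C1-C2 forms, and C7-N6 forms. C2-N6 drops to a single bond, and C1-N3 drops from a triple to a double bond. The product, `N#CC[N:6]1[CH2:7][N:3]=[C:1](c2ccccc2)[CH2:2]1`, holds a five-membered ring, and both the phenyl group and the side chain with its cyano group stay outside that ring. Going round it, we meet N6, C7, N3, C1 and C2.

Now the differences, read off the drawings alone. The other three starting molecules are `[CH:1]#[N+:3][CH2-:7]` for hydrogen, `[CH2-:7][N+:3]#[C:1]C` for methyl and `[CH2-:7][N+:3]#[C:1]c1ccc(F)cc1` for 4-fluorophenyl. In each of them the group stands directly on C1, the atom that takes up the new bond to C2, and two bonds away from C7 by way of N3. We can sort the members as drawn. Phenyl and 4-fluorophenyl both put a carbon of a benzene ring on C1, and they differ by a fluorine on the ring carbon opposite that point of attachment. Methyl puts a lone carbon with its three hydrogens on C1. Hydrogen puts no carbon there at all. That leaves three kinds of group on one atom, and two questions to open with. How high is the barrier in each member? And which other quantity changes from member to member along with it?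

Before we write down any energy, we agree on terms: the level is ωB97M-V/def2-TZVP//B3LYP-D3(BJ)/def2-SVP in the gas phase and the energies are given in electronic energy, unless something else is named; a barrier is counted from the separated molecules. With that on the board, we take all four barriers at once. In the calculation, in rising order of the barrier in electronic energy above the separated molecules at ωB97M-V/def2-TZVP//B3LYP-D3(BJ)/def2-SVP in the gas phase: the methyl member, 0.8 kcal/mol, and the phenyl member, 1.3 kcal/mol, and the 4-fluorophenyl member, 1.6 kcal/mol, about the same; the hydrogen member, 3.0 kcal/mol. Between them the four members span a range of 2.2 kcal/mol between the lowest and the highest value of the barrier in electronic energy above the separated molecules at ωB97M-V/def2-TZVP//B3LYP-D3(BJ)/def2-SVP in the gas phase in the series.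

We take one quantity at a time, and the reaction energy comes next. Does the reaction energy go along with the barrier here? For the ring closure as a whole, in rising order of the reaction energy in electronic energy between the separate, relaxed molecules of the two sides at ωB97M-V/def2-TZVP//B3LYP-D3(BJ)/def2-SVP in the gas phase: the methyl member, -71.3 kcal/mol, and the phenyl member, -70.9 kcal/mol, and the 4-fluorophenyl member, -70.5 kcal/mol, about the same; the hydrogen member, -68.6 kcal/mol.

Now we step inside the saddle point, and for that we need our terms for bonds and atoms: bond orders are Wiberg bond orders in the IAO basis and charges are IAO charges, at B3LYP-D3(BJ)/def2-SVP. Where on the path does the saddle point stand? The transition state is early in all four members. How far have the two new bonds come in each member? With hydrogen on C1, on average the two forming bonds stand at 26% of their change in bond order at the transition state of the hydrogen member; with methyl on C1, on average the two forming bonds stand at 25% of their change in bond order at the transition state of the methyl member. With phenyl on C1, on average the two forming bonds stand at 24% of their change in bond order at the transition state of the phenyl member; with 4-fluorophenyl on C1, on average the two forming bonds stand at 24% of their change in bond order at the transition state of the 4-fluorophenyl member.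

Next, one distance. Of the two new bonds, C1-C2 is the one that starts at the atom bearing the group, so that is the one we write up. The optimised structures have C1-C2 at 2.20 Å at the transition state of the hydrogen member and C1-C2 at 2.21 Å at the transition state of the methyl member. Beside them stand C1-C2 at 2.22 Å at the transition state of the phenyl member and C1-C2 at 2.23 Å at the transition state of the 4-fluorophenyl member.

What about the charge on the atom that bears the group? For the four computed structures, in rising order of the charge on C1 at the transition state: the hydrogen member, -0.09 e; the 4-fluorophenyl member, 0.04 e, and the phenyl member, 0.05 e, about the same; the methyl member, 0.08 e. Three further atoms take part in the new bonds: C7, C2 and N6. We write them in one row per member and start with -0.18 e on C7 at the transition state of the hydrogen member, -0.12 e on C2 and -0.34 e on N6. The second row holds -0.21 e on C7 at the transition state of the methyl member, -0.13 e on C2 and -0.35 e on N6. The third row holds -0.20 e on C7 at the transition state of the phenyl member, -0.13 e on C2 and -0.35 e on N6. The fourth row holds -0.20 e on C7 at the transition state of the 4-fluorophenyl member, -0.13 e on C2 and -0.34 e on N6.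

One quantity remains on our list. How evenly do C1-C2 and C7-N6 change on the way to the saddle point? We write down a synchronicity of 0.77 at the transition state of the hydrogen member and a synchronicity of 0.72 at the transition state of the methyl member. The board then closes with a synchronicity of 0.75 at the transition state of the phenyl member and a synchronicity of 0.75 at the transition state of the 4-fluorophenyl member.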